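In `C[C:5]1=[C:4](Br)[CH2:11][CH:9]=[CH:3][CH2:8]1>>C[c:5]1[c:4](Br)[cH:11][cH:9][cH:3][cH:8]1.[H][H]`, a bromine sits on C4 and a methyl group on C5, and these two carbons are the ring neighbours of the reacting atoms C11 and C8.

As drawn, from left to right, this step is a loss of dihydrogen from a cyclohexa-1,4-diene to an arene.

The reactant `C[C:5]1=[C:4](Br)[CH2:11][CH:9]=[CH:3][CH2:8]1` is a six-membered carbon ring with two double bonds, one between C4 and C5, the other between C3 and C9. C11 and C8 are its two methylene carbons and stand opposite each other in the ring: C11 is bonded to C4 and C9, C8 to C5 and C3. C11 carries H11 and one other hydrogen, and C8 carries H8 and one other hydrogen. Two bonds break, H11-C11 and C8-H8, and one bond forms, H11-H8, giving dihydrogen `[H][H]`. New in the product `C[c:5]1[cH:8][cH:3][cH:9][cH:11][c:4]1Br` is the arene ring, in which C11 and C8 each bear one hydrogen.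

Both barriers are electronic energies in the gas phase, counted from the reactant at its lowest located minimum, on geometries from B3LYP-D3(BJ)/def2-SVP.

At B3LYP/def2-SVP this step's barrier is 50.5 kcal/mol, at B3LYP-D3(BJ)/def2-SVP 48.3 kcal/mol: a move by -2.2 kcal/mol.

For that change the class's median is -2.3 kcal/mol over 117 steps computed alike; eight of ten lie between -2.4 kcal/mol and -1.9 kcal/mol; this step lies inside that span.

The barrier at B3LYP-D3(BJ)/def2-SVP of a next step computed alike is estimated by its barrier at B3LYP/def2-SVP with the class's median added, give or take 0.4 kcal/mol: for eight of ten or more of the counted steps the allowance was enough.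

This step's own barriers, 50.5 kcal/mol at B3LYP/def2-SVP and 48.3 kcal/mol at B3LYP-D3(BJ)/def2-SVP, differ by 2.2 kcal/mol; the class's median added gives a sum of 48.2 kcal/mol, 0.1 kcal/mol away: within the allowance.

This step belongs to the 117 steps counted.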